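`O=[C:3]=[CH2:5].CC[CH2:4][NH2:6]`

The bonds to be made and broken, C3-H4, C5-H6, C4-H4 and N6-H6, all belong to `O=[C:3]=[CH2:5].CC[CH2:4][NH2:6]>>O=[CH:3][CH3:5].[H]/[N:6]=[CH:4]/CC`. What changes in this step is this: two carbon-hydrogen bonds form, a carbon-hydrogen bond breaks, a hydrogen-nitrogen bond breaks, a carbon-nitrogen single bond becomes a double bond and a carbon-carbon double bond becomes a single bond; the class of this step holds steps that start from two molecules, taken from a public data set and computed anew, that share one pattern of such changes with it. The class takes in which changing bonds share an atom and leaves out all else in a structure; in size the members go up to 10 non-hydrogen atoms.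

One molecule is ketene. C3 is its central carbon, doubly bonded to oxygen on one side and to C5 on the other, and C5 is a methylene end carrying two hydrogens. The other molecule is propylamine. C4 is the carbon attached to nitrogen, and it carries an ethyl group, H4 and one further hydrogen. N6 is an amine nitrogen carrying H6 and one further hydrogen. Ketene takes up two hydrogens from the amine, one from carbon and one from nitrogen. H4 passes from C4 to C3: C3-H4 forms and C4-H4 breaks. H6 passes from N6 to C5: C5-H6 forms and N6-H6 breaks. C5-C3 drops to a single bond and C4-N6 rises to a double bond. At the saddle point, C3, C5, H6, N6, C4 and H4 make up a ring of six atoms. What comes out is acetaldehyde, with C3 now an aldehyde carbon and C5 a methyl carbon, and the imine of propanal, with one hydrogen left on N6.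

Barriers from the separated molecules, in electronic energy, in the gas phase, on geometries optimised at B3LYP-D3(BJ)/def2-SVP. This step's barrier reads 42.8 kcal/mol at B3LYP/def2-SVP and 37.2 kcal/mol at B3LYP-D3(BJ)/def2-SVP, a move by -5.6 kcal/mol. The class's own record, 62 steps computed alike: a median move of -5.6 kcal/mol, eight of ten from -6.9 kcal/mol to -4.6 kcal/mol: this step lies inside that span. For a next step of this class computed alike, add the class's median to its barrier at B3LYP/def2-SVP and allow 1.3 kcal/mol either way for the barrier at B3LYP-D3(BJ)/def2-SVP: the sum lay that near in eight of ten or more of the steps counted. With nothing added this step's barriers at B3LYP/def2-SVP and at B3LYP-D3(BJ)/def2-SVP lie 5.6 kcal/mol apart; once the median is added the distance is 0.0 kcal/mol (the sum: 37.2 kcal/mol): within the allowance. This step is one of the 62 steps counted.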